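Bonds to account for in `C[C:1]1=[CH:2][CH:6]=[CH:7]CC1.COC(=O)[C:3]#[C:5]C(F)(F)F>>COC(=O)[C:3]1=[C:5](C(F)(F)F)[C@:1]2(C)CC[C@H:7]1[CH:6]=[CH:2]2`: C1-C5 and C7-C3 form, and no bond breaks outright. C1-C2 and C6-C7 drop to single bonds, C2-C6 rises to a double bond, and C5-C3 goes from triple to double. Reading the partners: the ring of the first molecule has six atoms, and C1 and C7 are the two ends of the diene unit running C1, C2, C6, C7. C1 carries the methyl group, and two methylene groups link C7 back to C1. On the alkyne, C3 bears the ester group and C5 the trifluoromethyl group. In the product, C1 and C7 are joined by three bridges of two atoms each: C5 and C3, C2 and C6, and the two methylene carbons. The ester group ends up on the carbon bonded to C7, and the trifluoromethyl group on the carbon bonded to C1.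

As drawn, from left to right, this step is a Diels-Alder reaction with an alkyne as the dienophile. Turning an acyl group about its bond to the alkyne carbon can give more than one saddle point, and only one of them is given here, so its barrier is not shown to be the lowest; in a check of twelve reactions of ester and ketone alkynes (b3lyp-d3bj with def2-svp, three starts each, one group turned) two or three were found, the next about as high as the lowest on ten.

These notes concern this one saddle point, where the reacting atoms form a ring of six atoms. The saddle point and the minima on both sides were optimised at B3LYP-D3(BJ)/def2-SVP in the gas phase, and every other level here is a single point on those structures. How high does the saddle point stand above the separated molecules? How far does that figure differ from one level to the next? What is the reaction energy of the whole step at each level?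

One convention for these notes: what follows is electronic energy at B3LYP-D3(BJ)/def2-SVP in the gas phase, with each barrier counted from the separated molecules, wherever nothing else is named.

Shifts come before the barriers themselves. Start with a swap of basis set: from B3LYP-D3(BJ)/def2-SVP to B3LYP-D3(BJ)/6-31G(d)//B3LYP-D3(BJ)/def2-SVP the barrier, counted from the separated molecules, moves by 0.8 kcal/mol: the two values count as about the same; both barriers are in electronic energy in the gas phase. Now a pair of levels with one functional and two basis sets, and for the first of the pair, from B3LYP-D3(BJ)/def2-SVP to M06-2X/6-31G(d)//B3LYP-D3(BJ)/def2-SVP the barrier, counted from the separated molecules, rises by 3.6 kcal/mol; both barriers are in electronic energy in the gas phase. For the second of the pair, from B3LYP-D3(BJ)/def2-SVP to M06-2X/def2-TZVP//B3LYP-D3(BJ)/def2-SVP the barrier, counted from the separated molecules, rises by 7.2 kcal/mol; both barriers are in electronic energy in the gas phase. Two levels remain. On the first of them, from B3LYP-D3(BJ)/def2-SVP to PBE0-D3(BJ)/def2-SVP//B3LYP-D3(BJ)/def2-SVP the barrier, counted from the separated molecules, moves by 0.7 kcal/mol: the two values count as about the same; both barriers are in electronic energy in the gas phase. On the other, from B3LYP-D3(BJ)/def2-SVP to ωB97M-V/def2-TZVP//B3LYP-D3(BJ)/def2-SVP the barrier, counted from the separated molecules, rises by 7.0 kcal/mol; both barriers are in electronic energy in the gas phase.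

Now the barriers themselves, in that same order of levels. Level after level on the same structures (the saddle point and the minima on both sides, from B3LYP-D3(BJ)/def2-SVP), the barrier in electronic energy above the separated molecules in the gas phase reads 6.2 kcal/mol at B3LYP-D3(BJ)/def2-SVP, 5.4 kcal/mol at B3LYP-D3(BJ)/6-31G(d), 9.8 kcal/mol at M06-2X/6-31G(d), 13.4 kcal/mol at M06-2X/def2-TZVP, 5.5 kcal/mol at PBE0-D3(BJ)/def2-SVP and 13.2 kcal/mol at ωB97M-V/def2-TZVP.

The last question concerns the whole step, again in the same order of levels. The step as drawn has a reaction energy that comes to -59.5 kcal/mol in electronic energy between the separate, relaxed molecules of the two sides at B3LYP-D3(BJ)/def2-SVP in the gas phase. Next comes a reaction energy that comes to -59.4 kcal/mol in electronic energy between the separate, relaxed molecules of the two sides at B3LYP-D3(BJ)/6-31G(d)//B3LYP-D3(BJ)/def2-SVP in the gas phase. The pair after that starts with a reaction energy that comes to -63.5 kcal/mol in electronic energy between the separate, relaxed molecules of the two sides at M06-2X/6-31G(d)//B3LYP-D3(BJ)/def2-SVP in the gas phase. Its partner has a reaction energy that comes to -56.0 kcal/mol in electronic energy between the separate, relaxed molecules of the two sides at M06-2X/def2-TZVP//B3LYP-D3(BJ)/def2-SVP in the gas phase. Then comes a reaction energy that comes to -69.1 kcal/mol in electronic energy between the separate, relaxed molecules of the two sides at PBE0-D3(BJ)/def2-SVP//B3LYP-D3(BJ)/def2-SVP in the gas phase. The list closes with a reaction energy that comes to -60.1 kcal/mol in electronic energy between the separate, relaxed molecules of the two sides at ωB97M-V/def2-TZVP//B3LYP-D3(BJ)/def2-SVP in the gas phase.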